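What would somebody make of `N[C:1](=[O:6])[CH2:3]C=O>>N[C-:1]=[O+:6][CH2:3]C=O` with nothing but the drawing? The forecaster thought at once of a shift of a carbon group from the carbonyl carbon to the carbonyl oxygen. The drawn structures give the bare facts. In the reactant `N[C:1](=[O:6])[CH2:3]C=O` the atom C1 carries an amino group, the oxygen O6 and the methylene carbon C3, and C3 carries an aldehyde group. In the product `N[C-:1]=[O+:6][CH2:3]C=O` the methylene carbon is bonded to O6. So C1-C3 breaks and O6-C3 forms, and the three reacting atoms make a ring of three at the transition state. The product is drawn with a negative formal charge on C1 and a positive one on O6.

What has to be known for a guess at the barrier? The forecaster reasoned that a strongly held amide carbonyl would be given up for a divalent carbon. It thought that the product should therefore be costly to reach. The forecaster argued that the amino group would ease the cost somewhat by steadying the divalent carbon. It reasoned that the aldehyde group would do nothing for the shift. The forecaster judged that a saturated methylene carbon should migrate with difficulty, since it would have no lone pair and no pi system to help. The barrier was therefore expected to exceed the cost of the product by a margin.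

And what of the geometry? The forecaster pictured C3 bridging the other two atoms. It reasoned that a costly product should mean a late transition state. The old bond was expected to be stretched past a normal single bond, and the new bond should already be formed in good part. The forecaster thought that the bridge would be close to symmetric, with the old bond expected to be the longer one.

Now to the calculation, geometry first. What are the two distances to be held against? The calculation gives C1-C3 at 1.52 Å in the reactant as the data set optimised it and O6-C3 at 1.42 Å in the product as the data set optimised it. The saddle point has O6-C3 at 1.80 Å and C1-C3 at 1.86 Å at the transition state. It carries a single imaginary frequency of 909i cm-1.

Lengths alone do not tell how much bonding is there, and for that a convention is needed: charges are IAO charges and bond orders are Wiberg bond orders in the IAO basis, at B3LYP-D3(BJ)/def2-SVP on the data set's geometries. The calculation finds C1-C3 with a bond order of 0.54 at the transition state and O6-C3 with a bond order of 0.41. The third side of the ring is C1-O6 with a bond order of 1.40. On how much of each change is made: C1-C3 has made 44% of its change in bond order, and O6-C3 has made 39% of its change in bond order. As a single figure, on average the two forming and breaking bonds stand at 41% of their change in bond order. The calculation also gives a synchronicity of 0.94 at the transition state.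

Where does the charge sit? For the carbonyl carbon the calculation gives C1 with a charge of 0.44 e in the reactant as the data set optimised it and C1 with a charge of 0.13 e at the transition state. The methylene carbon is C3 with a charge of -0.35 e in the reactant as the data set optimised it and C3 with a charge of -0.14 e at the transition state. The oxygen is O6 with a charge of -0.49 e in the reactant as the data set optimised it and O6 with a charge of -0.43 e at the transition state.

How high does all this stand? A convention comes before any energy: unless something else is named, an energy here is an electronic energy at ωB97X-D3/def2-TZVP in the gas phase, and a barrier is counted from the reactant as the data set optimised it. The energies at ωB97X-D3/def2-TZVP are those of the data set of Grambow, Pattanaik and Green; the set checked that the motion of the imaginary mode fits the bonds that change and reports no path followed down from the saddle point; bond orders, charges and any energy named at B3LYP-D3(BJ)/def2-SVP are ours, on the data set's geometries. For the product side the calculation gives a reaction energy of 52.6 kcal/mol in electronic energy at ωB97X-D3/def2-TZVP in the gas phase (between the two sides as the data set optimised them). For the step itself it gives a barrier of 107.4 kcal/mol in electronic energy at ωB97X-D3/def2-TZVP in the gas phase (above the reactant as the data set optimised it). The way back has a reverse barrier of 54.7 kcal/mol in electronic energy at ωB97X-D3/def2-TZVP in the gas phase (above the product as the data set optimised it).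

That leaves the four guesses, taken one at a time. On the new bond: the blind forecast of 1.88 Å for O6-C3 at the transition state came out 0.08 Å too long, which counts as a hit. On the old bond: the forecast of 1.98 Å for C1-C3 came out 0.12 Å too long, which counts as a hit. On where the saddle point stands: the blind forecast that the transition state would be late does not hold: the saddle point is central. On the height: the blind forecast of 75.0 kcal/mol for the barrier in electronic energy at ωB97X-D3/def2-TZVP in the gas phase (above the reactant as the data set optimised it) came out 32.4 kcal/mol too low.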